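`CC(=O)OC[C:5](COC(C)=O)=[O+:8][O-:2].C[OH:1]>>CC(=O)OC[C:5](COC(C)=O)([O:8][OH:2])[O:1]C`

`CC(=O)OC[C:5](COC(C)=O)=[O+:8][O-:2].[OH2:1]>>CC(=O)OC[C:5](COC(C)=O)([O:8][OH:2])[OH:1]`

The two reactions shown share their class: either one, taken from left to right as drawn, is an addition of the O-H bond of a single water or alcohol molecule across a carbonyl oxide, computed in the gas phase.

Both reactions start from one and the same carbonyl oxide: C5 carries two acetoxymethyl arms and a double bond to O8, and O8, formally positive, is joined to O2, formally negative. The partner on the left-hand side differs: the methyl member has methanol, the hydrogen member water. On the right-hand side of each reaction stands a single neutral molecule, in which C5 bears four single bonds, to the two arms, to O1 and to O8, while O8 is joined to O2 and O2 ends in H1, a hydroperoxide end. Two bonds are new on the right-hand side, C5-O1 and O2-H1, and one is gone, O1-H1. C5-O8 drops to a single bond, and the formal charges on O8 and O2 disappear from the drawing. The one group that is changed is the group on O1: a methyl group in the methyl member, a second hydrogen in the hydrogen member. It sits directly on O1, an atom whose bonds change, on both sides of the reaction. On the left-hand side O1 links this group to H1; on the right-hand side O1 links it to C5, and the group stands next to that carbon, with O1 between them.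

What is compared throughout is the electronic reaction energy in the gas phase; lower means further towards the negative; at 1.0 kcal/mol or less apart, two reaction energies are too close to call; reactants and products keep the structures optimised at B3LYP-D3(BJ)/def2-SVP, at whichever level their energy is computed; a reaction energy is, for both members, the difference between the separate, relaxed molecules of the two sides, left-hand side subtracted from right-hand side.

For the reaction energy at B3LYP-D3(BJ)/def2-SVP the calculation returns -47.6 kcal/mol for the methyl member and -52.8 kcal/mol for the hydrogen member: a difference of 5.2 kcal/mol, and the hydrogen member lies lower.

At ωB97M-V/def2-TZVP the reaction energy of the methyl member is -48.3 kcal/mol and that of the hydrogen member -49.8 kcal/mol, so that the hydrogen member lies 1.5 kcal/mol lower.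

The hydrogen member's reaction energy less the methyl member's equals the energy of an exchange on paper, in which the hydrogen member's reaction runs forwards and the methyl member's backwards.

Between B3LYP-D3(BJ)/def2-SVP and ωB97M-V/def2-TZVP the shifts in reaction energy are -0.7 kcal/mol for the methyl member, +3.0 kcal/mol for the hydrogen member; with its sign, the difference is -5.2 kcal/mol before and -1.5 kcal/mol after the change, 3.7 kcal/mol apart.

Within the class (132 counted pairs from 95 reactions), this change of level shifts a reaction energy by 1.4 kcal/mol and the difference within a pair by 1.2 kcal/mol, median sizes; in eight pairs out of ten the difference changes by at most 1.9 kcal/mol; a lower member is named at B3LYP-D3(BJ)/def2-SVP in 87 pairs; at ωB97M-V/def2-TZVP that member stays lower in 73, gives way in 1, and the call is too close in 13; this pair was itself counted.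

In the case of one more pair from this class, carry the difference at B3LYP-D3(BJ)/def2-SVP over unchanged; eight times out of ten the difference at ωB97M-V/def2-TZVP lies within 1.9 kcal/mol of that; the lower member stays the lower in 73 of 87 pairs that can be ranked; for a single reaction energy the median shift is 1.4 kcal/mol, above the difference's 1.2 kcal/mol yet under two times that; whether either level is right in itself, these counts do not say.

For this pair the rule is off by 3.7 kcal/mol, a miss outside the 1.9 kcal/mol that covers eight pairs in ten; the ranking is the same both times: the hydrogen member lies lower at B3LYP-D3(BJ)/def2-SVP and at ωB97M-V/def2-TZVP.

How often such an estimate holds was counted on some computed cases of the class; for further cases it may hold less often.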